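Take the step as drawn, and read off what sits on each reacting atom: `C[CH:9](C)[NH:2][C:1](=O)[N:7](N)N>>C[CH:9](C)[N:7](N)N.O=[C:1]=[NH:2]`. What changes in this step is this: a carbon-nitrogen bond forms, two carbon-nitrogen bonds break and a carbon-nitrogen single bond becomes a double bond; the class of this step holds steps that start from one molecule, taken from a public data set and computed anew, that share one pattern of such changes with it. Membership goes by the changing bonds and by which of them share an atom, not by what else the molecule bears; the largest member has 10 non-hydrogen atoms. What do you see at the centre of the reactant? C1 is a carbonyl carbon with two nitrogen neighbours, N2 and N7. N2 carries one hydrogen and an isopropyl group, whose attached carbon is C9; that carbon bears two methyl groups and one hydrogen. N7 carries two amino groups and no hydrogen of its own. Where does the isopropyl group go? The C9-N2 bond breaks and the new C9-N7 bond forms, with C9 passing from one nitrogen to the other. What happens at C1? The N7-C1 bond breaks in the same step, and N2-C1 rises to a double bond. At the saddle point the reacting atoms form a ring of four atoms: C9, N2, C1 and N7. What do you have at the end? Two molecules: N7 now bears the isopropyl group beside its two amino groups, and C1 carries double bonds to N2 and to oxygen. Counted from the minimum at the reactant end of the path: electronic energies, gas phase, geometries from B3LYP-D3(BJ)/def2-SVP throughout. This step's barrier reads 74.8 kcal/mol at M06-2X/def2-TZVP and 73.1 kcal/mol at ωB97M-V/def2-TZVP, a move by -1.7 kcal/mol. Of its class 162 steps are computed alike: for them that move has a median of -1.2 kcal/mol, and eight of ten lie between -1.9 kcal/mol and -0.5 kcal/mol: this step lies inside that span. For a next step of this class computed alike, add the class's median to its barrier at M06-2X/def2-TZVP and allow 0.7 kcal/mol either way for the barrier at ωB97M-V/def2-TZVP: the sum lay that near in eight of ten or more of the steps counted. 1.7 kcal/mol is this step's miss with nothing added, 0.5 kcal/mol its miss with the median added (74.8 kcal/mol gives 73.6 kcal/mol, against 73.1 kcal/mol at ωB97M-V/def2-TZVP); the second is within the allowance. This step is itself among the 162 steps counted.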